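`CC(C)(C[CH:6]=[O:9])[CH:4](N)[OH:7]`

A: The forecaster pictured an internal redox event: it thought that C4 would give H4 as a hydride to C6 while H7 would go from O7 to O9.

B: Before its reasons, the structures themselves. What does the drawing say?

A: The reactant is `CC(C)(C[CH:6]=[O:9])[CH:4](N)[OH:7]` and the product is `CC(C)(C[CH2:6][OH:9])[C:4](N)=[O:7]`. C4 carries an amino group, H4 and the hydroxyl oxygen O7. C6 is the aldehyde carbon, double-bonded to O9. Between the two pictures C4-H4 breaks and C6-H4 forms. O7-H7 breaks and O9-H7 forms. C4-O7 rises to a double bond, and C6-O9 drops to a single bond. The six reacting atoms form one ring at the saddle point.

B: One saddle point for both hydrogens, then. What did the forecaster make of the substituents?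

A: The forecaster reasoned that the lone pair on nitrogen would push electron density toward C4 as the hydride left. It thought that the developing amide carbonyl would be stabilised by that nitrogen. The forecaster argued that the two methyl groups on the backbone would keep C4 and C6 close.

B: And the look of the saddle point?

A: The forecaster reasoned that an amide and an alcohol in place of a hemiaminal and an aldehyde should make the step strongly downhill. It therefore expected an early transition state. The C4-H4 bond was expected to be only moderately stretched there, and C6-H4 was expected to be still long.

B: An early saddle point might suggest an easy step. Did it think so?

A: The forecaster judged that a neutral hydride transfer in a compact cyclic arrangement would be geometrically demanding. Its barrier was expected to reflect that demand.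

B: Then the geometry. Where do the two hydrogens sit?

A: The saddle point has C4-H4 at 1.43 Å and O7-H7 at 1.09 Å and C6-H4 at 1.36 Å and O9-H7 at 1.39 Å at the transition state.

B: Lengths of carbon-hydrogen and oxygen-hydrogen bonds are awkward to set side by side. Are there bond orders?

A: Yes; the bond orders are of Wiberg's kind, in the IAO basis and the charges are IAO charges, at B3LYP-D3(BJ)/def2-SVP on the data set's geometries. For the hydride the calculation gives a bond order of 0.41 for C4-H4 at the transition state and a bond order of 0.48 for C6-H4. For the proton it gives a bond order of 0.57 for O7-H7 and a bond order of 0.29 for O9-H7.

B: And as shares of each bond's change?

A: On the hydride: C4-H4 stands at 55% of its change in bond order, and C6-H4 stands at 51% of its change in bond order. On the proton: O7-H7 stands at 33% of its change in bond order, and O9-H7 stands at 33% of its change in bond order.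

B: How do the two transfers compare?

A: At the transition state, O7-H7 is less advanced than C4-H4. Over the four bonds, on average the four forming and breaking bonds stand at 43% of their change in bond order at the transition state.

B: Does H4 carry much charge there?

A: The calculation gives H4 with a charge of 0.04 e, between C4 with a charge of 0.35 e and C6 with a charge of 0.13 e.

B: Now the energies. Under which convention?

A: A word on that: what follows is electronic energy at B3LYP-D3/TZVP in the gas phase wherever nothing else is named, with each barrier counted from the reactant as the data set optimised it on its own. The saddle point and the energies, at B3LYP-D3/TZVP, come from the RGD1 data set, which assigned the saddle point to this reaction with a trained classifier and reports no path followed from it at a DFT level; ours, on the data set's geometries, are the bond orders and charges, at B3LYP-D3(BJ)/def2-SVP. The data set lists this step in the opposite direction: the side told here as the reactant is the one that it lists as the product, and the barrier told here is counted from the data set's own energies of the saddle point and of that side.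

B: How high is the climb?

A: The calculation gives a barrier in electronic energy at B3LYP-D3/TZVP in the gas phase (above the reactant as the data set optimised it on its own) that comes to 31.8 kcal/mol.

B: And the balance between the two sides?

A: It gives a reaction energy of -19.7 kcal/mol in electronic energy at B3LYP-D3/TZVP in the gas phase (between the molecules of the two sides, each as the data set optimised it on its own). The way back has a reverse barrier in electronic energy at B3LYP-D3/TZVP in the gas phase (above the product as the data set optimised it on its own) that comes to 51.5 kcal/mol.

B: Take the verdicts one by one, the barrier at the head.

A: On the barrier: the blind forecast of 27.0 kcal/mol for the barrier in electronic energy at B3LYP-D3/TZVP in the gas phase (above the reactant as the data set optimised it on its own) lies 4.8 kcal/mol under the calculated value.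

B: The character of the saddle point?

A: On its position: the blind forecast that the transition state would be early does not hold: this is a central transition state.

B: The breaking bond to H4?

A: On that length: the blind forecast of 1.32 Å for C4-H4 at the transition state is 0.11 Å shorter than the calculated value and counts as a hit.

B: And the forming one?

A: On that length: the forecast of 1.48 Å for C6-H4 is 0.12 Å longer than the calculated value and counts as a hit.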